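A: The problem as set. Take `N[c:3]1[cH:8][cH:1][cH:9][n:2]1[CH3:4]>>N[C:3]1=[N:2][C@@H:9]([CH3:4])[CH:1]=[CH:8]1`. How high is the barrier above the reactant, and how long are C4-C9 and C4-N2 at the transition state?

The energies at ωB97X-D3/def2-TZVP are electronic energies in the gas phase, each side as the set optimised it: the energies and the saddle point come from the data set of Grambow, Pattanaik and Green, which checked that the motion of the imaginary mode fits the bonds that change and reports no path followed down from the saddle point. Ours, at B3LYP-D3(BJ)/def2-SVP on the set's geometries, are the bond orders (Wiberg, IAO basis), the IAO charges and any energy named at that level.

B: Read the structures for me.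

A: In the reactant the methyl carbon C4 is bonded to the ring nitrogen N2, whose ring neighbours are C3, which bears the amino group, and C9. In the product C4 is bonded to C9, which is now a stereocentre bearing one hydrogen. So C4-N2 breaks and C4-C9 forms. Among the ring bonds as drawn, N2-C3 and C1-C8 rise to double bonds, while C3-C8 and C1-C9 drop to single bonds.

B: What kind of transition state?

A: C4, N2 and C9 make a ring of three atoms, the methyl group bridging two bonded ring atoms.

B: What did the forecaster make of the barrier?

A: The forecaster mistakenly reasoned that such a shift gets no orbital help, though this is in fact a symmetry-allowed suprafacial sigmatropic shift. It reasoned that the ring's cyclic delocalisation would be largely gone at the saddle point, while the new double bond to nitrogen would be only partly made. The forecaster judged that the amino group could help through the developing imine but could not assist the migrating methyl directly. A very high barrier was expected.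

B: And the calculation?

A: The calculation gives a barrier of 63.1 kcal/mol above the reactant. On the barrier: the blind forecast of 64.0 kcal/mol for the barrier lies 0.9 kcal/mol over the calculated value and counts as a hit.

B: How do the two sides compare?

A: The calculation gives a reaction energy that comes to -0.3 kcal/mol. For the way back it gives a reverse barrier of 63.4 kcal/mol above the product.

B: Now the two partial bonds.

A: The forecaster expected both to be stretched well past a normal single bond. It thought that the methyl would lean toward the nitrogen, so the breaking bond should be the shorter of the two.

B: What does the saddle point show?

A: The calculation gives C4-C9 at 1.93 Å and C4-N2 at 1.87 Å at the transition state. On the forming bond: the forecast of 2.05 Å for C4-C9 is 0.12 Å longer than the calculated value and counts as a hit. On the breaking bond: the forecast of 1.95 Å for C4-N2 is 0.08 Å longer than the calculated value and counts as a hit.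

B: And the bond orders there?

A: The calculation gives a C4-C9 bond order of 0.45 and a C4-N2 bond order of 0.46.

In short: a barrier of 63.1 kcal/mol above the reactant at ωB97X-D3/def2-TZVP; C4-C9 at 1.93 Å and C4-N2 at 1.87 Å at the transition state.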